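Start with what sits on the reacting atoms in `COCN=[C:3]=[N:7]C.[O:1]=[CH:8][OH:5]>>COC/N=[C:3](/[NH:7]C)[O:1][CH:8]=[O:5]`. The central carbon C3 carries two double bonds, one to N7 and one to a second nitrogen. N7 bears a methyl group, and the second nitrogen bears a methoxymethyl group. On the acid side, C8 carries one hydrogen, the doubly bonded oxygen O1 and the hydroxyl oxygen O5, which holds H5.

Reading across to the product, two bonds form and one breaks: N7-H5 forms, C3-O1 forms, and O5-H5 breaks. N7-C3 drops to a single bond, O1-C8 drops to a single bond, and C8-O5 rises to a double bond. C3 keeps its double bond to the second nitrogen, and O1 now links C3 to C8.

As drawn, from left to right, this step is an addition of a carboxylic acid to a carbodiimide over a ring of six, giving the O-acylisourea.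

How high is the saddle point on the way there? Which number belongs to which kind of energy, and how far apart do those numbers stand?

Energies are given in electronic energy at ωB97M-V/def2-TZVP//B3LYP-D3(BJ)/def2-SVP in the gas phase and a barrier is counted from the separated molecules, unless something else is named. The calculation finds a barrier that comes to 6.9 kcal/mol above the separated molecules, in electronic energy at ωB97M-V/def2-TZVP//B3LYP-D3(BJ)/def2-SVP in the gas phase. This bare number is the starting point for the rest.

Zero-point energy is the first thing to bring in, and the step then shows a barrier that comes to 6.4 kcal/mol above the separated molecules, in electronic energy with zero-point energy at ωB97M-V/def2-TZVP//B3LYP-D3(BJ)/def2-SVP in the gas phase.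

Thermal terms come next. The enthalpy of activation is the difference in heat content between the saddle point and the separated molecules. In those terms the step has a barrier that comes to 5.9 kcal/mol above the separated molecules, in enthalpy at ωB97M-V/def2-TZVP//B3LYP-D3(BJ)/def2-SVP in the gas phase. The barrier, counted from the separated molecules, moves by 1.0 kcal/mol when enthalpy takes the place of electronic energy at B3LYP-D3(BJ)/def2-SVP in the gas phase: the two values count as about the same.

Free energy is the next kind, first with every mode treated as harmonic, and here the step shows a barrier that comes to 18.2 kcal/mol above the separated molecules, in free energy (harmonic, 1 atm) at ωB97M-V/def2-TZVP//B3LYP-D3(BJ)/def2-SVP in the gas phase. Then the low modes get the treatment after Grimme, and the calculation places the step at a barrier that comes to 18.9 kcal/mol above the separated molecules, in free energy (low modes after Grimme, 1 atm) at ωB97M-V/def2-TZVP//B3LYP-D3(BJ)/def2-SVP in the gas phase. The barrier, counted from the separated molecules, rises by 12.0 kcal/mol when free energy (low modes after Grimme, 1 atm) takes the place of electronic energy at B3LYP-D3(BJ)/def2-SVP in the gas phase.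

The standard state is the last switch. For the harmonic treatment, the new standard state brings a barrier that comes to 16.3 kcal/mol above the separated molecules, in free energy (harmonic, 1 M) at ωB97M-V/def2-TZVP//B3LYP-D3(BJ)/def2-SVP in the gas phase. For the treatment after Grimme, it brings a barrier that comes to 17.0 kcal/mol above the separated molecules, in free energy (low modes after Grimme, 1 M) at ωB97M-V/def2-TZVP//B3LYP-D3(BJ)/def2-SVP in the gas phase. All of these numbers belong to one and the same saddle point.

Where does the step lead? The O-acylisourea `CN/C(=N/COC)OC=O` lies at the other end of the path. The step has a -7.5 kcal/mol reaction energy between the minima at the two ends of the path, in electronic energy at ωB97M-V/def2-TZVP//B3LYP-D3(BJ)/def2-SVP in the gas phase. The path also has a -5.4 kcal/mol reaction energy between the minima at the two ends of the path, in electronic energy at B3LYP-D3(BJ)/def2-SVP in the gas phase.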